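The bonds to be made and broken can be read straight off the drawing: `C[C@H:8]1[CH:7]=[C:5](c2ccncc2)[O:4]1>>C/[CH:8]=[CH:7]/[C:5](c1ccncc1)=[O:4]`. O4-C8 breaks, which opens the ring. O4-C5 rises to a double bond, C7-C8 rises to a double bond, and C5-C7 drops to a single bond. All these changes lie in the ring of the reactant; the methyl group on C8 and the pyridine ring on C5 are carried along. The step drawn here, read from left to right, is a four-electron ring opening of a 2H-oxete.

A chemist looking at that ring has plain questions. How high is the barrier? Does that figure change with the kind of energy quoted? From which point on the path is it counted? And where does the step lead?

The level is ωB97M-V/def2-TZVP//B3LYP-D3(BJ)/def2-SVP in the gas phase and the energies are given in electronic energy, unless something else is named; a barrier is counted from the reactant at its lowest located minimum. The bare figure for the ring opening is a barrier in electronic energy above the reactant at its lowest located minimum at ωB97M-V/def2-TZVP//B3LYP-D3(BJ)/def2-SVP in the gas phase that comes to 25.8 kcal/mol. The first correction is zero-point energy, which leaves a barrier in electronic energy with zero-point energy above the reactant at its lowest located minimum at ωB97M-V/def2-TZVP//B3LYP-D3(BJ)/def2-SVP in the gas phase that comes to 23.9 kcal/mol. Taken as a shift, going from electronic energy to electronic energy with zero-point energy at B3LYP-D3(BJ)/def2-SVP in the gas phase lowers the barrier, counted from the reactant at its lowest located minimum, by 1.9 kcal/mol.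

Next is enthalpy. The enthalpy of activation is the heat content of the saddle point minus that of the reactant, with vibrations and thermal motion counted in. For this step the calculation finds a barrier in enthalpy above the reactant at its lowest located minimum at ωB97M-V/def2-TZVP//B3LYP-D3(BJ)/def2-SVP in the gas phase that comes to 24.1 kcal/mol. As a shift, going from electronic energy to enthalpy at B3LYP-D3(BJ)/def2-SVP in the gas phase lowers the barrier, counted from the reactant at its lowest located minimum, by 1.7 kcal/mol.

Free energy comes next, and the step then stands at a barrier in free energy (harmonic, 1 atm) above the reactant at its lowest located minimum at ωB97M-V/def2-TZVP//B3LYP-D3(BJ)/def2-SVP in the gas phase that comes to 23.3 kcal/mol. As a shift, going from electronic energy to free energy (harmonic, 1 atm) at B3LYP-D3(BJ)/def2-SVP in the gas phase lowers the barrier, counted from the reactant at its lowest located minimum, by 2.6 kcal/mol. The treatment of the low modes is the next setting to change, and it yields a barrier in free energy (low modes after Grimme, 1 atm) above the reactant at its lowest located minimum at ωB97M-V/def2-TZVP//B3LYP-D3(BJ)/def2-SVP in the gas phase that comes to 23.5 kcal/mol. As a shift, going from electronic energy to free energy (low modes after Grimme, 1 atm) at B3LYP-D3(BJ)/def2-SVP in the gas phase lowers the barrier, counted from the reactant at its lowest located minimum, by 2.3 kcal/mol.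

Last comes the standard state. For the harmonic treatment, the other standard state brings a barrier in free energy (harmonic, 1 M) above the reactant at its lowest located minimum at ωB97M-V/def2-TZVP//B3LYP-D3(BJ)/def2-SVP in the gas phase that comes to 23.3 kcal/mol. For the low-mode treatment, it brings a barrier in free energy (low modes after Grimme, 1 M) above the reactant at its lowest located minimum at ωB97M-V/def2-TZVP//B3LYP-D3(BJ)/def2-SVP in the gas phase that comes to 23.5 kcal/mol.

So far every figure starts from the reactant at its lowest located minimum. The path also has a starting point of its own, the minimum at its reactant end. Counted from there, the step has a barrier in electronic energy above the minimum at the reactant end of the path at ωB97M-V/def2-TZVP//B3LYP-D3(BJ)/def2-SVP in the gas phase that comes to 25.8 kcal/mol.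

Where does the step lead? The ring opening shows a reaction energy of -25.6 kcal/mol in electronic energy between the minima at the two ends of the path at B3LYP-D3(BJ)/def2-SVP in the gas phase. It also shows a reaction energy of -22.0 kcal/mol in electronic energy between the minima at the two ends of the path at ωB97M-V/def2-TZVP//B3LYP-D3(BJ)/def2-SVP in the gas phase.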